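`COC[C:2]1=[CH:9][C@H:1]2O[C@@H:4]1[CH:3]=[CH:5]2>>COC[C:2]#[CH:9].o1[cH:1][cH:5][cH:3][cH:4]1`

`Fc1cc(F)cc([C:2]2=[CH:9][C@@H:1]3O[C@H:4]2[CH:3]=[CH:5]3)c1>>Fc1cc(F)cc([C:2]#[CH:9])c1.o1[cH:1][cH:5][cH:3][cH:4]1`

Read from left to right, both reactions drawn here are of one class: each is a retro-Diels-Alder loss of an alkyne from a 7-oxanorbornadiene to a furan.

Handedness aside, one group is all that separates these two structures: C2 carries a methoxymethyl group in the methoxymethyl member and a 3,5-difluorophenyl group in the 3,5-difluorophenyl member. Everything else in the two reactants is drawn the same, except that their bicyclic cores are drawn as mirror images, which does not affect the barriers. Each reactant is a six-membered carbon ring with an oxygen atom bridging two of its carbons, and that ring holds two carbon-carbon double bonds. The oxygen bridge runs between C1 and C4, and the double bonds are C2-C9 and C3-C5. In both members the same two bonds break, C1-C9 and C4-C2, and no bond forms between atoms that were apart. The remaining bonds of the reacting atoms are redrawn: C2-C9 becomes a triple bond, C1-C5 rises to a double bond, C3-C4 rises to a double bond, and C5-C3 drops to a single bond. The oxygen stays bonded to C1 and C4. The changed group is attached directly to C2, an atom at one end of a breaking bond, so it stands on a reacting atom. In the methoxymethyl member the atom joined to C2 is a methylene carbon, with the oxygen and the methyl beyond it; in the 3,5-difluorophenyl member it is a carbon of the benzene ring, with the two fluorines at the meta positions. The products are two molecules. One is furan, a five-membered ring, identical for both members. The other is a terminal alkyne that carries the changed group, with C9 as its unsubstituted end.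

One set of geometries, from B3LYP-D3(BJ)/def2-SVP, serves both levels; both members' barriers are counted from the reactant at its lowest located minimum; electronic energy and the gas phase hold for every barrier here; at 1.0 kcal/mol or less a gap counts as too close to call.

At B3LYP/def2-SVP the calculation gives 35.9 kcal/mol for the methoxymethyl member and 34.5 kcal/mol for the 3,5-difluorophenyl member: the two lie 1.4 kcal/mol apart, and the 3,5-difluorophenyl member has the lower barrier.

At B3LYP-D3(BJ)/def2-SVP one finds a barrier of 36.3 kcal/mol for the methoxymethyl member and of 35.0 kcal/mol for the 3,5-difluorophenyl member; the gap is 1.3 kcal/mol, and the lower barrier is the 3,5-difluorophenyl member's.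

With the change of level the methoxymethyl member's barrier moves by +0.4 kcal/mol and the 3,5-difluorophenyl member's by +0.5 kcal/mol: the gap (the 3,5-difluorophenyl member's barrier less the methoxymethyl member's) goes from -1.4 kcal/mol to -1.3 kcal/mol and so moves by 0.1 kcal/mol.

Across 202 counted pairs of 157 reactions in this class, the same change of level moves a barrier by 0.4 kcal/mol in the median and a pair's gap by 0.2 kcal/mol, sizes without sign; eight of ten gaps move by 0.4 kcal/mol or less; counted over the 92 pairs whose gap is called at B3LYP/def2-SVP: the same order at B3LYP-D3(BJ)/def2-SVP in 88, the other order in none, too close to call in 4; this pair is one of those counted.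

For a further pair of this class, the gap at B3LYP-D3(BJ)/def2-SVP is estimated as the gap at B3LYP/def2-SVP, plus or minus 0.4 kcal/mol in eight cases of ten; a single barrier is another matter: its median move, 0.4 kcal/mol, is at least twice the gap's, 0.2 kcal/mol; none of these numbers says how accurate either level is.

Here the gap moves by 0.1 kcal/mol and so lies within the 0.4 kcal/mol that eight of ten keep; the 3,5-difluorophenyl member has the lower barrier at B3LYP/def2-SVP and at B3LYP-D3(BJ)/def2-SVP alike: the order holds.

How often such an estimate holds was counted on some computed cases of the class; for further cases it may hold less often.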